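`C[CH2:5][OH:7].COCC[C:6](C)=[O:8]`

C5 in the alcohol carries a methyl group, the hydroxyl oxygen O7, the hydrogen H5 and one further hydrogen, and H7 sits on O7. C6 in the ketone carries a methyl group, a methoxyethyl chain and a double bond to O8. The ether oxygen of that chain is separated from C6 by two carbons. The step as drawn is `C[CH2:5][OH:7].COCC[C:6](C)=[O:8]>>C[CH:5]=[O:7].COCC[C@H:6](C)[OH:8]`. The step drawn here, read from left to right, is an uncatalysed transfer of two hydrogens from an alcohol to a carbonyl group. H5 goes from C5 to C6, and H7 goes from O7 to O8. So H5-C5 and O7-H7 break, while H5-C6 and H7-O8 form. C5-O7 rises to a double bond and C6-O8 drops to a single bond.

From the structures alone, one would expect the move of H5 to be the costly part. The forecaster reasoned that H5 would have to travel with poor orbital overlap since no metal or acid would assist. It judged the stretching of H5-C5 to be the bottleneck, and it expected that stretch to set in before H5-C6 had built up. The forecaster thought the motion of H7 between the two oxygens should be cheap. The forecaster argued that the aldehyde being made should be less stabilised than the ketone being consumed. It concluded that the step should be uphill, so the transition state should look like the products and sit late. It pictured both hydrogen transfers sharing one saddle point without a hidden intermediate.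

Now to the path itself. Unless the sentence names something else, read every energy as electronic energy at B3LYP-D3(BJ)/def2-SVP in the gas phase and every barrier as measured from the complex of the two partners. By bond order is meant the Wiberg bond order in the IAO basis, by charge the IAO charge. The four bonds to watch are H5-C6, H7-O8, H5-C5 and O7-H7. At 2% of the stretch of the path in which the bonds change, the electronic energy at B3LYP-D3(BJ)/def2-SVP in the gas phase is 11.8 kcal/mol above the complex of the two partners, with H5-C6 at 1.92 Å (bond order 0.05), H7-O8 at 1.62 Å (0.11), H5-C5 at 1.11 Å (0.89), O7-H7 at 0.98 Å (0.76).

Where does the transition state lie? 47% of the stretch of the path in which the bonds change lies before the transition state. How do the four bonds stand there? H5-C6, H7-O8, H5-C5 and O7-H7 are about equally far along at the transition state. The blind forecast that the transition state would be late does not hold: judged by how far the bond changes have come at the transition state, 50% on average (under 40% early, over 60% late), the transition state is central; the per cent of the stretch says where it lies on the way, which is another measure.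

Now H5, caught between C5 and C6. The blind forecast that H5-C5 would change before H5-C6 along the path stays open: the calculation does not settle it.

How high is the climb? One figure is a 37.7 kcal/mol barrier above the complex of the two partners, in electronic energy at ωB97M-V/def2-TZVP//B3LYP-D3(BJ)/def2-SVP in the gas phase. The path's own figure is a 32.0 kcal/mol barrier above the complex of the two partners, in electronic energy at B3LYP-D3(BJ)/def2-SVP in the gas phase. The blind forecast of 38.0 kcal/mol for the barrier in electronic energy above the complex of the two partners at B3LYP-D3(BJ)/def2-SVP in the gas phase was 6.0 kcal/mol too high.

Look again at H5-C6 and H5-C5, and at H7-O8 and O7-H7. At 49% of the stretch of the path in which the bonds change, the electronic energy at B3LYP-D3(BJ)/def2-SVP in the gas phase is 31.8 kcal/mol above the complex of the two partners, with H5-C6 at 1.31 Å (bond order 0.50), H7-O8 at 1.16 Å (0.48), H5-C5 at 1.37 Å (0.42), O7-H7 at 1.23 Å (0.39). At 49% of that stretch the path is not yet at its end: the energy there lies 28.4 kcal/mol above the minimum at the product end of the path. The step shows a reaction energy that comes to 3.4 kcal/mol between the minima at the two ends of the path, in electronic energy at B3LYP-D3(BJ)/def2-SVP in the gas phase.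

And the shape of the path? The blind forecast that the path would run in one stage holds: the path runs in one stage.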